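Take the drawing: `c12n(-c3ccc(cc3)F)nc(C)c1c(nc[n:7]2)Nc1ccc(c(Cl)c1)F.[CH3:5][Cl:8]>>n1c(Nc2ccc(F)c(Cl)c2)c2c(n(-c3ccc(cc3)F)nc2C)[n+:7]([CH3:5])c1.[Cl-:8]`. N7 is a ring nitrogen that carries no substituent. One neighbour is a ring carbon bearing a single hydrogen; the other is a fusion carbon bonded to the ring nitrogen that holds the fluorophenyl group. The amino group with its chlorofluorophenyl ring stands on a carbon of the same ring, and that carbon is not next to N7. In the chloromethane, C5 carries three hydrogens and Cl8. Between the two sides N7-C5 forms and C5-Cl8 breaks. In the product N7 bears a formal positive charge and Cl8 stands alone as chloride. In kind, the step is an SN2 attack on an alkyl halide by a pyridine-type ring nitrogen.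

How high is the barrier of this step? Which kind of energy does a given figure belong to? And what is it measured against? The first figure needs its terms: barriers count from the isolated molecules, in gas-phase electronic energy, where nothing else is named. The origin of both geometries and energies is a neural network potential, OrbMol v2. On those terms the saddle point has a barrier that comes to 34.9 kcal/mol above the separated molecules, in electronic energy. The path started from one initial conformer.

Now the kind of energy. The treatment of low modes after Grimme gives each vibration an entropy between that of a harmonic oscillator and that of a free rotor, nearer the rotor the softer the vibration, and it leaves zero-point energy and enthalpy harmonic. In free energy (1 atm, 298 K, low modes after Grimme), the barrier counted from the separated molecules is 12.0 kcal/mol above its value in electronic energy. The saddle point then stands at a barrier that comes to 46.9 kcal/mol above the isolated molecules, in free energy.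

Two molecules also offer two zeros: the partners apart, or the partners lying together as a pair. What does the pair do to the figure? The same saddle point now has a barrier that comes to 39.0 kcal/mol above the complex of both partners, in electronic energy. Counting from the two partners' complex instead of the isolated molecules puts 4.1 kcal/mol on the electronic barrier. In free energy the pair gives a barrier that comes to 40.4 kcal/mol above the complex of both partners, in free energy. The potential was fitted to ωB97M-V/def2-TZVPD.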